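The bonds to be made and broken can be named from the reaction as drawn: `CC(=O)[C:9]#[N+:3][O-:7].C[C:5]1=[CH:2]C1>>CC(=O)[C:9]1=[N:3][O:7][C@@H:2]2C[C@:5]12C`. The step drawn here, read from left to right, is a 1,3-dipolar cycloaddition of a nitrile oxide to an alkene.

The nitrile oxide `CC(=O)[C:9]#[N+:3][O-:7]` carries an acetyl group on C9. C9 is triply bonded to N3, and N3 is singly bonded to O7. N3 has a formal plus charge and O7 a formal minus charge. The alkene `C[C:5]1=[CH:2]C1` is a methylcyclopropene: a three-membered ring of C5, C2 and one methylene carbon, with the double bond between C5 and C2 inside the ring. C5 carries a methyl group and C2 carries one hydrogen.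

Two bonds form. C9-C5 joins the carbon of the nitrile oxide to the ring carbon with the methyl group, and O7-C2 joins the oxygen to the ring carbon with the hydrogen. No pair of atoms bonded on the left is separated on the right. C9-N3 drops to a double bond, and C5-C2 drops to a single bond. The formal charges on N3 and O7 are gone from the drawn product.

The product `CC(=O)[C:9]1=[N:3][O:7][C@@H:2]2C[C@:5]12C` has a new ring running through C9, N3, O7, C2 and C5, and it shares the C5-C2 bond with the three-membered ring. C9 now bears the acetyl group, N3 and C5. C5 bears the methyl group, C9, C2 and the methylene carbon. C2 bears O7, its hydrogen, C5 and the methylene carbon. Both C2 and C5 are drawn as stereocentres.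

Gas phase, electronic energies, barriers from the separated molecules; the geometries come from B3LYP-D3(BJ)/def2-SVP. From B3LYP/def2-SVP to B3LYP-D3(BJ)/def2-SVP this step's barrier goes from 12.0 kcal/mol to 5.4 kcal/mol: by -6.6 kcal/mol. The class's own record, 1,453 steps computed alike: a median move of -7.7 kcal/mol, eight of ten from -9.1 kcal/mol to -6.3 kcal/mol: this step lies inside that span. Add the class's median to a barrier at B3LYP/def2-SVP: in eight of ten or more of these steps the sum lay within 1.4 kcal/mol of the barrier at B3LYP-D3(BJ)/def2-SVP; on a next step of the class allow for as much. For this step the sum is 4.3 kcal/mol and the barrier at B3LYP-D3(BJ)/def2-SVP 5.4 kcal/mol: 1.1 kcal/mol apart, within the allowance.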